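`[CH:3]#[N+:9][O-:6].CC[C:4](C)=[S:8]>>CC[C@@:4]1(C)[O:6][N:9]=[CH:3][S:8]1`

`[CH:3]#[N+:9][O-:6].C[C:4](C)=[S:8]>>C[C:4]1(C)[O:6][N:9]=[CH:3][S:8]1`

Taken from left to right as drawn, the one reaction is a 1,3-dipolar cycloaddition of a nitrile oxide to a thiocarbonyl group and so is the other.

Note to self: there's a single change between the two structures, an ethyl group in the ethyl member where the methyl member has a methyl group. Left-hand side of each: the nitrile oxide `[CH:3]#[N+:9][O-:6]`, its atoms running C3, N9, O6, and a separate thiocarbonyl compound with C4 double-bonded to S8, `CC[C:4](C)=[S:8]` in the ethyl member and `C[C:4](C)=[S:8]` in the methyl member. Right-hand side of each: one molecule, `CC[C@@:4]1(C)[O:6][N:9]=[CH:3][S:8]1` in the ethyl member and `C[C:4]1(C)[O:6][N:9]=[CH:3][S:8]1` in the methyl member, with a ring of five atoms running C4, O6, N9, C3, S8. The new bonds are C3-S8 and O6-C4. S8-C4 drops to a single bond. C3-N9, a triple bond as drawn on the left-hand side, is a double bond in the ring. The formal charges on N9 and O6 are gone. The changed group sits directly on C4 on both sides: on the thiocarbonyl carbon, then on the ring carbon between O6 and S8. That puts it on an atom whose bonds change.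

The four reaction energies are computed at B3LYP-D3(BJ)/def2-SVP for the gas phase; reaction energies are ranked with their signs, the more negative being the lower, and not ranked at 1.0 kcal/mol or less apart; for both members the reaction energy is taken between the separate, relaxed molecules of the two sides, right-hand side less left-hand side; neither kind of energy has structures of its own: structures and harmonic frequencies are those of B3LYP-D3(BJ)/def2-SVP; the conditions behind a free energy are an ideal gas at 1 atm for each molecule, and 298.15 K; two molecules end as one in both reactions: translation and rotation are given up for vibration, a loss of entropy that the free energy counts and the electronic energy does not. The reaction energies in electronic energy are -42.2 kcal/mol (the ethyl member) and -40.7 kcal/mol (the methyl member): the ethyl member is lower in reaction energy by 1.5 kcal/mol. The ethyl member has a reaction energy of -25.8 kcal/mol in free energy, the methyl member one of -24.3 kcal/mol, so that the ethyl member lies 1.5 kcal/mol lower. On paper, the methyl member's reaction forwards and the ethyl member's backwards add up to an exchange, whose energy is the methyl member's reaction energy less the ethyl member's. The shifts from electronic energy to free energy are +16.4 kcal/mol (the ethyl member) and +16.4 kcal/mol (the methyl member); the difference is +1.5 kcal/mol both times: unchanged to the tenth. For 83 pairs from 59 reactions of the class, 0.8 kcal/mol is the median size of a difference's change, 16.4 kcal/mol that of a reaction energy's shift; in eight pairs out of ten the change is 1.0 kcal/mol or less; a lower member is named in electronic energy in 55 pairs; in free energy that member stays lower in 53, gives way in none, and the call is too close in 2; this pair is part of that count. For a pair of the class that was not counted, the difference in electronic energy serves as the estimate in free energy, to within 1.0 kcal/mol eight times out of ten; of the 55 ranked pairs the ranking survives in 53; single reaction energies are shifted at least twice as much, 16.4 kcal/mol against 0.8 kcal/mol in the median; the 1.0 kcal/mol reflects how the differences scatter, not how accurate the harmonic treatment is. In this pair the difference is the same to the tenth at both settings, within the rule's 1.0 kcal/mol; the ranking is the same both times: the ethyl member lies lower in electronic energy and in free energy.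

How often such an estimate holds was counted on some computed cases of the class; for further cases it may hold less often.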